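The bonds to be made and broken are read from the reaction as drawn: `[CH:8]#[N+:9][O-:4].C1C[C:3](=[O:6])C1>>C1C[C:3]2(C1)[O:4][N:9]=[CH:8][O:6]2`. As drawn, from left to right, this step is a 1,3-dipolar cycloaddition of a nitrile oxide to a carbonyl group. Two bonds form, C8-O6 and O4-C3. C8-O6 joins the terminal carbon of the nitrile oxide `[CH:8]#[N+:9][O-:4]` to the carbonyl oxygen of cyclobutanone `[O:6]=[C:3]1CCC1`, and O4-C3 joins the oxide oxygen to the carbonyl carbon. C8 carries one hydrogen and is triply bonded to N9, which bears a formal positive charge; O4 bears a formal negative charge. C3 stands in the four-membered ring between two methylene groups. In the product C8-N9 is a double bond, O6-C3 drops to a single bond, and N9 and O4 are formally neutral. C3, O4, N9, C8 and O6 make up a five-membered ring, and C3 is shared between this ring and the four-membered ring. A solvent model enters by single points alone, on the geometries optimised in the gas phase; barriers are heights above the separated molecules; all barriers rest on electronic energies from B3LYP-D3(BJ)/def2-SVP. For this step a barrier of 14.4 kcal/mol in the gas phase stands beside one of 17.9 kcal/mol in a conductor-like polarizable continuum model of acetonitrile: the change of medium shifts the barrier by +3.5 kcal/mol. Across the 72 steps counted in this class, eight of ten shifts lie from +2.3 kcal/mol to +3.5 kcal/mol, around a median of +2.8 kcal/mol; this step is one of the counted; it lies at the upper edge of that span. For a further step that belongs to this class, the barrier in the gas phase plus 2.8 kcal/mol serves as the estimate of the one in the conductor-like model of acetonitrile; the margin that goes with the estimate is 0.7 kcal/mol (so far does the span reach from its median); the margin speaks of the shift alone and leaves open whether the continuum model is right. With this step's own numbers the rule reads 14.4 kcal/mol plus 2.8 kcal/mol, or 17.2 kcal/mol; the barrier computed in the conductor-like model of acetonitrile is 17.9 kcal/mol; the gap, 0.7 kcal/mol, lies inside the margin; had nothing been added, 3.5 kcal/mol would lie between the two.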